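How high is the barrier to spinning the fluorinated ring about its bond to the pyrazole? Here is the drawing: `c1c(cccc1)[CH2:4][n:3]1nc2[c:2]([CH2:5]N(C2)C)[c:8]1-[c:9]1[c:6]([F:1])ccc[cH:7]1`. OrbMol v2 (a neural network potential) produced both energies and geometries. Reading it through, there is a pyrazole ring fused along one edge to a saturated ring whose nitrogen carries a methyl group. N3 of the pyrazole carries a benzyl group, and C8 carries a benzene ring with fluorine on C6. The moving part is C8-C9, the single bond joining the two aromatic rings. The motion is a biaryl-type turn through the plane. Of the four atoms beside the axis, N3 bears a methylene carbon, C2 belongs to a fused ring, C6 bears a fluorine and C7 bears a hydrogen. Going through the plane brings N3 past C7 and C2 past C6.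

The drawing leaves several things open, and these are the ones I want answered. Do the two rings really reach one plane at the transition state? Which contact gets tighter there, the benzyl hydrogen H4 against H7, or H5 against F1? Does the angle at C8 open up, and does the axis stretch? Do the two end forms come out level?

Now the geometry, beginning with the twist. The twist of one ring against the other is about 65° before the turn, 2° in the transition state and about 55° after the turn. At the transition state the dihedral angle N3-C8-C9-C6 comes to -179°. At the transition state, where N3 meets C7, H4···H7 is down to 1.94 Å. At the saddle point, where C2 meets C6, H5···F1 is down to 2.29 Å. At the transition state the angle N3-C8-C9 comes to 125°; it is 121° before the turn and 123° after the turn. C8-C9 moves from 1.47 Å through 1.48 Å in the transition structure to 1.47 Å. The potential imitates ωB97M-V in def2-TZVPD. Now for the energies. Numbers mean gas-phase electronic energy, measured from the starting form. The turn passes over a saddle point 5.6 kcal/mol above the start. The path started from a single initial conformer. End minus start comes to 0.3 kcal/mol, and the two count as level. A second flat form, N3 beside C6, was left out.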